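`CC(C)[S@:8](=[O:2])[S:4][CH2:9]CC#N`

Start with what sits where in the thiosulfinate. S8 carries an isopropyl group and the oxygen O2, drawn with a double bond, and it is joined to a second sulfur, S4. The drawing also gives S8 a fixed configuration. S4 is bonded to C9, a methylene carbon. C9 holds H9 and a second methylene group, and that group carries the cyano group. The reaction as drawn is `CC(C)[S@:8](=[O:2])[S:4][CH2:9]CC#N>>CC(C)[S:8][OH:2].N#CC[CH:9]=[S:4]`.

The step drawn here, read from left to right, is a syn elimination of a thiosulfinate over five centres, giving a thiocarbonyl compound and a sulfenic acid.

Compare the two sides and the bookkeeping is plain. H9 moves from C9 to O2, so H9-O2 forms and H9-C9 breaks. S4-S8 breaks as well, which leaves two molecules: the sulfenic acid on the S8 side and the thiocarbonyl compound on the C9 side. C9-S4 rises to a double bond, and S8-O2 drops to a single bond. Counting round the atoms that take part, H9, O2, S8, S4 and C9 make up the ring of five atoms at the transition state. Three things stay open from the drawing alone: how high the climb is, where on the path the saddle point sits, and how the bonds change relative to each other.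

For the numbers that now come, here the level is B3LYP-D3(BJ)/def2-SVP in the gas phase, energies are told in electronic energy and a barrier is measured from the minimum at the reactant end of the path, save where something else is named. Likewise, the bond orders are of Wiberg's kind, in the IAO basis.

Now follow the reaction along its path, with an eye on H9, on its two partners O2 and C9, and on S4-S8. In the calculation, at 25% of the stretch of the path in which the bonds change, the electronic energy at B3LYP-D3(BJ)/def2-SVP in the gas phase is 4.4 kcal/mol above the minimum at the reactant end of the path, with H9-O2 at 1.79 Å (bond order 0.09), H9-C9 at 1.11 Å (0.85), S4-S8 at 2.42 Å (0.66).

Where does the transition state lie? The transition state comes at 56% of the stretch of the path in which the bonds change.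

How high is the climb to that saddle point? The calculation puts it at a barrier of 17.1 kcal/mol above the minimum at the reactant end of the path, in electronic energy at B3LYP-D3(BJ)/def2-SVP in the gas phase. Beside that stands a barrier of 27.6 kcal/mol above the minimum at the reactant end of the path, in electronic energy at ωB97M-V/def2-TZVP//B3LYP-D3(BJ)/def2-SVP in the gas phase.

Do H9-C9 and H9-O2 change one after the other, or in step? Along the path H9-C9 and H9-O2 change together. The path has a single stage.

And how far have the bond changes come at the saddle point? Judged by how far the bond changes have come at the transition state, 58% on average (under 40% early, over 60% late), the transition state is central; the per cent of the stretch says where it lies on the way, which is another measure.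

Now the stretch beyond the transition state, with the same three bonds in view: H9-O2, H9-C9 and S4-S8. Here, at 97% of the stretch of the path in which the bonds change, the electronic energy at B3LYP-D3(BJ)/def2-SVP in the gas phase is 12.9 kcal/mol above the minimum at the reactant end of the path, with H9-O2 at 1.00 Å (bond order 0.78), H9-C9 at 1.93 Å (0.08), S4-S8 at 2.83 Å (0.20). For the step as a whole, the calculation arrives at a reaction energy of 11.8 kcal/mol between the minima at the two ends of the path, in electronic energy at B3LYP-D3(BJ)/def2-SVP in the gas phase. Oxidised sulfur needs a larger basis than def2-SVP. On the same geometries the more reliable ωB97M-V/def2-TZVP gives this step a reaction energy of +21.1 kcal/mol.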